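`O[CH:5]=[O:1].N/[N:7]=[N:6]\O`

Student: How far does the barrier of this addition move when the level of theory is changed?

Tutor: Start with the bonds. N6-C5 forms and N7-O1 forms. C5-O1, drawn double in `O[CH:5]=[O:1]`, drops to a single bond. N6-N7, drawn double in `N/[N:7]=[N:6]\O`, drops to a single bond as well. The product is `N[N:7]1[O:1][CH:5](O)[N:6]1O`, in which C5 keeps its hydroxyl group, N6 keeps its own hydroxyl group and N7 keeps its amino group. At the saddle point the reacting atoms O1, C5, N6 and N7 form a ring of four atoms.

Now to your question, which needs some care about what is being held still. The saddle point and the minima on both sides of it were optimised at B3LYP-D3(BJ)/def2-SVP, and every other level is a single point on those structures. Before any energy is named, a convention: what follows is electronic energy at B3LYP-D3(BJ)/def2-SVP in the gas phase wherever nothing else is named, with each barrier counted from the separated molecules.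

How high is the climb at the level that found the geometries? The calculation gives a barrier of 60.9 kcal/mol in electronic energy above the separated molecules at B3LYP-D3(BJ)/def2-SVP in the gas phase.

What is left when the same functional is used with its dispersion term taken away? Then the calculation gives a barrier of 64.6 kcal/mol in electronic energy above the separated molecules at B3LYP/def2-SVP//B3LYP-D3(BJ)/def2-SVP in the gas phase. Seen from the other side, at B3LYP-D3(BJ)/def2-SVP, in electronic energy, the D3(BJ) dispersion term lowers the barrier, counted from the separated molecules, by 3.7 kcal/mol.

And what does the other functional, with its own basis set, make of the same structures? There the calculation gives a barrier of 64.3 kcal/mol in electronic energy above the separated molecules at M06-2X/def2-TZVP//B3LYP-D3(BJ)/def2-SVP in the gas phase. As for the shift against the level of the geometries, going from B3LYP-D3(BJ)/def2-SVP to M06-2X/def2-TZVP//B3LYP-D3(BJ)/def2-SVP, in electronic energy in the gas phase, raises the barrier, counted from the separated molecules, by 3.4 kcal/mol.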